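`COC(=O)[C:5]1=[C:3](Cl)[O:4][C:1](=[O:6])[C:2]1=[O:9]`

The reactant carries a chlorine atom on C3 and a methyl ester group on C5, and these two ring carbons are joined by the only carbon-carbon double bond of the ring: `COC(=O)[C:5]1=[C:3](Cl)[O:4][C:1](=[O:6])[C:2]1=[O:9]>>COC(=O)[C:5]([C:3](Cl)=[O:4])=[C:2]=[O:9].[C-:1]#[O+:6]`. The step drawn here, read from left to right, is a loss of carbon monoxide from a furan-2,3-dione to an alpha-oxoketene. The ring of the reactant has five members, four carbon atoms and one oxygen atom, and runs C1, C2, C5, C3, O4 and back to C1. C1 bears O6 as a carbonyl group and is bonded to the ring oxygen O4 on one side and to C2 on the other. C2 bears O9, also as a carbonyl group, so the ring holds two directly bonded carbonyl carbons, and C5 is the other ring neighbour of C2. None of the reacting atoms bears a hydrogen atom; the only hydrogen atoms of the molecule sit in the methyl group of the ester. Two bonds break, O4-C1 and C1-C2, and both belong to C1, which departs with O6 as carbon monoxide. In that molecule C1-O6 rises to a triple bond. O4 is then bonded to C3 alone, and O4-C3 rises to a double bond. In the same step C5-C3 drops to a single bond and C2-C5 rises to a double bond. New in `COC(=O)[C:5]([C:3](Cl)=[O:4])=[C:2]=[O:9]` are an acid chloride group, in which C3 bears the chlorine atom and O4, and a ketene group, in which C2 stands between C5 and O9; no ring is left, and C5 bears the ester group, C3 and C2. Geometries from B3LYP-D3(BJ)/def2-SVP; on them electronic energies in the gas phase, barriers from the reactant at its lowest located minimum. This step's barrier is 21.1 kcal/mol at B3LYP/def2-SVP and 20.8 kcal/mol at B3LYP-D3(BJ)/def2-SVP: it moves by -0.3 kcal/mol. Of its class 219 steps are computed alike: for them that move has a median of -0.5 kcal/mol, and eight of ten lie between -1.0 kcal/mol and -0.2 kcal/mol: this step lies inside that span. The class's median move, -0.5 kcal/mol, is small: what counts on a next step of this class computed alike is the allowance: the barrier at B3LYP/def2-SVP with the median added came within 0.5 kcal/mol of the barrier at B3LYP-D3(BJ)/def2-SVP in eight of ten or more of these steps. For this step the sum is 20.6 kcal/mol and the barrier at B3LYP-D3(BJ)/def2-SVP 20.8 kcal/mol: 0.2 kcal/mol apart, within the allowance.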